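Groups first, as drawn in `COC(=O)CC(C)(C)[CH:2]=[O+:7][BH3-:9]>>COC(=O)CC(C)(C)[CH2:2][O:7][BH2:9]`. C2 is a formyl carbon: it carries one hydrogen of its own and is joined to a quaternary carbon with two methyl groups. The remaining substituent on that quaternary carbon is a methylene, which leads on to a methyl ester group. O7 is the aldehyde oxygen, double-bonded to C2 and joined to B9, and it has the formal plus charge. B9 holds three hydrogens, H9 among them, and has the formal minus charge. Note for later: the reactant is one molecule, a borane bound through boron to the oxygen of an aldehyde, and no second partner enters on either side of the arrow. B9 and C2 are both neighbours of O7, and H9 moves from the one to the other: the H9-C2 bond forms, B9-H9 breaks, and C2-O7 drops to a single bond. New in the product: C2 is a methylene carbon bearing the former H9 beside its original hydrogen, O7 is a neutral oxygen linking C2 to B9, and B9 has two hydrogens and no formal charge.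

We have computed 44 reactions of this reaction's class ourselves and counted them into a card (a summary in numbers, counted over reactions of one class); as drawn, each of them is a hydride shift from boron to carbon in the Lewis adduct of a borane and a carbonyl compound; these reactions all start from the adduct of formaldehyde, an aldehyde whose formyl group stands on a saturated carbon, methyl glyoxylate, or a ketone, and borane or dimethylborane, and have their barrier counted from that adduct, not from the free reactants. Electronic energies throughout, at ωB97M-V/def2-TZVP//B3LYP-D3(BJ)/def2-SVP in the gas phase; barriers are measured from the minimum at the reactant end of the path. Eight of ten barriers of the card lie between 11.0 kcal/mol and 14.8 kcal/mol; the median is 13.2 kcal/mol. On its own members, one left out at a time, the card's estimate errs by 1.1 kcal/mol on the mean and stays within two kcal/mol for 82% of them. The card's estimate for this reaction, made without it, comes to 13.2 kcal/mol. The calculation on this reaction itself puts the barrier at 15.2 kcal/mol. The range of eight in ten of the card's barriers has this one over its upper end. By 2.0 kcal/mol the estimate is too low: a miss larger than the card's mean error, 1.1 kcal/mol. At the saddle point, H9-C2 measures 1.95 Å to 2.12 Å in eight of ten of the card's reactions, 2.06 Å by the card's estimate and 2.09 Å in the calculation; B9-H9 measures 1.24 Å to 1.26 Å in eight of ten of the card's reactions, 1.24 Å by the card's estimate and 1.24 Å in the calculation.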